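Look first at what is drawn: `C(=C(C)C)(c1ccccc1)N(C([CH2:4][Cl:2])=O)Cc1ccccc1.O=C(C)N[C@@H](C[S-:8])C(=O)NC>>O=C(N[C@H](C(=O)NC)C[S:8][CH2:4]C(=O)N(C(=C(C)C)c1ccccc1)Cc1ccccc1)C.[Cl-:2]`. C4 is a methylene carbon that carries Cl2 and is bonded to the carbonyl carbon of an amide. The amide nitrogen bears a benzyl group and an alkenyl carbon with a phenyl ring, and the double bond of that alkene runs to a carbon with two methyl groups. S8 bears the formal negative charge and stands on a methylene group, which is joined to the stereocentre of the cysteine; that centre also carries an acetamido group and a methylamide group.

As drawn, the step is a displacement of chloride from a chloroacetamide by a thiolate. One bond forms, C4-S8, and one breaks, C4-Cl2. The drawing leaves three things open: how long are these two bonds at the transition state, how much bonding does each have there, and which way does charge go?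

Begin with the bond that must break. The substrate has a C4-Cl2 separation of 1.80 Å at the start of the path. Next comes C4-S8 at 2.54 Å and C4-Cl2 at 2.12 Å at the transition state. The forming bond needs its own yardstick, and the calculation finds C4-S8 at 1.82 Å at the path's product end.

How much bonding do those lengths stand for? GFN2-xTB supplied charges and Wiberg bond orders. Computed, there is a bond order of 0.32 for C4-S8 in the transition state beside a bond order of 0.55 for C4-Cl2.

And which partner supplies the electrons? The cysteine thiolate has given up charge at the transition state, and the substrate has taken up charge at the transition state.

One question remains: how high does the barrier lie? A neural network potential named OrbMol v2 yielded both energies and geometries. Throughout, energies are gas-phase electronic energy, measured from the two partners' complex, save where noted. The computation returns a 9.7 kcal/mol barrier. The path began from one initial conformer. The potential imitates ωB97M-V/def2-TZVPD.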